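Question: how does the barrier of the ring opening `C[C:7]1=[N:4][C:9]2(CO2)[CH2:1]1>>C[C:7](/[N:4]=[C:9]1\CO1)=[CH2:1]` change with the level of theory when the saddle point and both minima are kept as optimised?

At the saddle point the reacting atoms C1, C7, N4 and C9 form a ring of four atoms, and all four bonds that change lie in it. The reactant `C[C:7]1=[N:4][C:9]2(CO2)[CH2:1]1` has C9 as a spiro centre: it belongs to the nitrogen-containing ring and also to the small ring with oxygen. C9-C1 breaks. C7-C1 rises to a double bond, which leaves C1 as a terminal methylene end. C7-N4 drops to a single bond. C9-N4 rises to a double bond. The oxygen ring and the methyl group on C7 stay as they are drawn, and the product is the open chain `C=C(C)/N=C1\CO1`.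

Two things are open. How high is the climb to this saddle point at the level where the geometries were found? What do the other levels give as single points on those same structures?

The convention comes before any energy: the level is B3LYP-D3(BJ)/def2-SVP in the gas phase and the energies are given in electronic energy, unless something else is named; a barrier is counted from the minimum at the reactant end of the path.

For the opening of the ring, the calculation gives a 33.3 kcal/mol barrier in electronic energy above the minimum at the reactant end of the path at B3LYP-D3(BJ)/def2-SVP in the gas phase. With the dispersion term left out, the calculation gives a 33.6 kcal/mol barrier in electronic energy above the minimum at the reactant end of the path at B3LYP/def2-SVP//B3LYP-D3(BJ)/def2-SVP in the gas phase. The third level gives a 36.8 kcal/mol barrier in electronic energy above the minimum at the reactant end of the path at M06-2X/def2-TZVP//B3LYP-D3(BJ)/def2-SVP in the gas phase.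

Now the two ends of the path. The calculation gives a reaction energy of -1.6 kcal/mol in electronic energy between the minima at the two ends of the path at B3LYP-D3(BJ)/def2-SVP in the gas phase. Next comes a reaction energy of -1.2 kcal/mol in electronic energy between the minima at the two ends of the path at B3LYP/def2-SVP//B3LYP-D3(BJ)/def2-SVP in the gas phase. The third level gives a reaction energy of 1.3 kcal/mol in electronic energy between the minima at the two ends of the path at M06-2X/def2-TZVP//B3LYP-D3(BJ)/def2-SVP in the gas phase.

The shifts against the geometry's own level come in the same order. According to the calculation, at B3LYP-D3(BJ)/def2-SVP, in electronic energy, the D3(BJ) dispersion term moves the barrier, counted from the minimum at the reactant end of the path, by 0.3 kcal/mol, which counts as about the same. For the third level the calculation finds that, in electronic energy in the gas phase, the change from B3LYP-D3(BJ)/def2-SVP to M06-2X/def2-TZVP//B3LYP-D3(BJ)/def2-SVP raises the barrier, counted from the minimum at the reactant end of the path, by 3.5 kcal/mol.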